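`C[C:4]1=[CH:2]C[CH:8]=[CH:1]1.O=C/[CH:7]=[CH:6]/Cl>>C[C:4]1=[CH:1][C@H:8]2C[C@@H:2]1[C@@H:6](Cl)[C@@H:7]2C=O`

`Cl[C:4]1=[CH:2]C[CH:8]=[CH:1]1.O=C/[CH:7]=[CH:6]/Cl>>O=C[C@@H:7]1[C@@H:8]2C[C@@H:2]([C:4](Cl)=[CH:1]2)[C@H:6]1Cl`

As drawn, from left to right, either reaction is a Diels-Alder reaction.

The two structures differ in one group: the methyl member bears a methyl group on C4, the chloro member a chlorine atom on that same carbon. Everything else is common to both. Each diene is a five-membered carbon ring with the double bonds C2-C4 and C1-C8, the single bond C4-C1, and a methylene carbon between C2 and C8. The partner in both members is an unsaturated aldehyde: C6-C7 is its double bond, C7 carries the formyl group, C6 carries a chlorine atom, and these two substituents stand trans as drawn. No bond breaks in either reaction. C2-C6 forms and C8-C7 forms, two new carbon-carbon bonds. C2-C4 drops to a single bond, C1-C8 drops to a single bond, C6-C7 drops to a single bond, and C4-C1 rises to a double bond. The varied group stands on C4, an inner carbon of the diene. No new bond ends at C4, and C4 is bonded directly to C2, which does receive one. Each product is bicyclic: a six-membered ring of C2, C4, C1, C8, C7 and C6, bridged across C2 and C8 by the methylene carbon, with the double bond between C4 and C1 and the varied group on C4.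

The two barriers have one kind of zero: the separated molecules; the geometries come from B3LYP-D3(BJ)/def2-SVP for both levels; at 1.0 kcal/mol or less a gap counts as too close to call; every barrier below is an electronic energy in the gas phase.

At B3LYP-D3(BJ)/def2-SVP the calculation gives 6.4 kcal/mol for the methyl member and 7.6 kcal/mol for the chloro member: the two lie 1.2 kcal/mol apart, and the methyl member has the lower barrier.

At B3LYP-D3(BJ)/def2-TZVP, the methyl member has a barrier of 11.5 kcal/mol and the chloro member one of 12.6 kcal/mol, a gap of 1.1 kcal/mol with the methyl member as the lower.

From B3LYP-D3(BJ)/def2-SVP to B3LYP-D3(BJ)/def2-TZVP the methyl member's barrier moves by +5.1 kcal/mol and the chloro member's by +5.0 kcal/mol; taken as the chloro member's barrier less the methyl member's, the gap is +1.2 kcal/mol at B3LYP-D3(BJ)/def2-SVP and +1.1 kcal/mol at B3LYP-D3(BJ)/def2-TZVP, a move of 0.1 kcal/mol.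

Taking the counted pairs of the class together, 3,505 pairs of 3,749 reactions, by size, the median move is 4.1 kcal/mol for a barrier and 0.3 kcal/mol for a gap, and eight gaps of ten move by 0.7 kcal/mol or less; 2,051 of the pairs have a gap that is called at B3LYP-D3(BJ)/def2-SVP: at B3LYP-D3(BJ)/def2-TZVP the order is kept in 1,809 of these, turned round in 2 and too close to call in 240; the count holds this pair too.

As for a further pair of this class, take the gap at B3LYP-D3(BJ)/def2-SVP as the estimate of the gap at B3LYP-D3(BJ)/def2-TZVP, usually to within 0.7 kcal/mol; a single barrier is another matter: its median move, 4.1 kcal/mol, is at least twice the gap's, 0.3 kcal/mol; what is counted is how the change of level carries through a pair, not the error of either level.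

This pair's own move of the gap, 0.1 kcal/mol, lies within the 0.7 kcal/mol of eight in ten; the methyl member has the lower barrier at B3LYP-D3(BJ)/def2-SVP and at B3LYP-D3(BJ)/def2-TZVP alike: the order holds.

How often such an estimate holds was counted on some computed cases of the class; for further cases it may hold less often.

The members are compared by their exo transition states, and the endo ones are left out.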